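`CC(=O)[CH:1]=[N+:7]=[N-:6].CS[CH:4]=[CH2:5]`

The ring of atoms in which the bonds change has five members at the saddle point: C1, N7, N6, C5 and C4. These atoms come from two molecules, and the reaction as drawn is `CC(=O)[CH:1]=[N+:7]=[N-:6].CS[CH:4]=[CH2:5]>>CS[C@H:4]1[C@H:1](C(C)=O)[N:7]=[N:6][CH2:5]1`.

The left-hand molecule, `CC(=O)[CH:1]=[N+:7]=[N-:6]`, is diazoacetone. Its reacting part is the row C1, N7, N6. C1 is double-bonded to N7, and N7 is double-bonded to N6. As drawn, N7 carries a formal plus charge and N6 a formal minus charge. The other molecule, `[CH2:5]=[CH:4]SC`, is methyl vinyl sulfide, and its reacting part is the carbon-carbon double bond C4-C5. The product, `CS[C@@H:4]1[CH2:5][N:6]=[N:7][C@H:1]1C(C)=O`, is a ring that runs C1, N7, N6, C5, C4 and back to C1. As drawn, from left to right, this step is a 1,3-dipolar cycloaddition of a diazo compound to an alkene.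

Take the reacting atoms one at a time. C1 carries one hydrogen and an acetyl group, which puts a ketone carbonyl directly on a reacting carbon. N7 and N6 carry no group at all. C4 carries one hydrogen and a methylthio group, with the sulfur bonded straight to C4. C5 is a methylene end, with two hydrogens and nothing else.

Now the bonds. Two bonds form. C1-C4 is a new bond that joins the acetyl-bearing carbon to the sulfur-bearing carbon. N6-C5 is a new bond that joins the end nitrogen to the methylene end. The two ends of the row C1, N7, N6 are thereby tied to the two ends of C4-C5, and the ring closes. C1-N7 drops to a single bond, and C4-C5 drops to a single bond. N7-N6 is drawn as a double bond on both sides of the arrow. No bond breaks in the drawing.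

The product as drawn carries no formal charge on N7 or N6. Its acetyl group and methylthio group stand on neighbouring ring carbons, C1 and C4. Each of these two carbons bears four different groups, which makes both of them stereocentres, and each keeps its hydrogen. C5 keeps both of its hydrogens and sits in the ring between N6 and C4.

How far have C1-C4 and N6-C5 come at the saddle point?

A bond's progress is the share made of its change in Wiberg bond order from end to end of the path; the energies, electronic, in the gas phase, at B3LYP-D3(BJ)/def2-SVP, count from the complex of the two partners. The barrier comes to 25.9 kcal/mol, the reaction energy to -15.3 kcal/mol. The saddle point has C1-C4 at 2.20 Å (bond order 0.37) and N6-C5 at 2.12 Å (bond order 0.40). The 657 steps of its class, computed alike, have a median of 34% for how far the two forming bonds have come at the saddle point, and eight of ten lie between 27% and 39%; here it is 39% on the mean: this step lies at the upper edge of that span, within a point of its end. Of these steps the half with a reaction energy of -23.3 kcal/mol or under has its saddle points at a median of 32%, the other half at 37%: in this class the bonds have come less far at the saddle points of the more downhill steps; this step is of the less downhill half. Beside two other classes computed alike, from the most downhill on, each with its median reaction energy and the median of how far the bonds have come at its saddle points: a retro-Diels-Alder loss of dinitrogen from a 3,6-dihydropyridazine to a diene, 274 steps: -31.5 kcal/mol, 38%; this step's class, 657 steps: -23.3 kcal/mol, 34%; a 1,5-electrocyclisation of a vinyldiazo compound to a 3H-pyrazole, 58 steps: -2.4 kcal/mol, 41%. A next step of this step's class has 7 points to allow for around the class's median: eight of ten or more of its steps keep within that; less far the more downhill that next step is. For steps of this kind the more reliable ωB97M-V/def2-TZVP puts the reaction energy about 8 kcal/mol lower than B3LYP-D3(BJ)/def2-SVP does, which would make it about -23 kcal/mol for this step. At ωB97M-V/def2-TZVP the median reaction energy for this step's class would be about -31 kcal/mol in place of -23.3 kcal/mol. At ωB97M-V/def2-TZVP the median reaction energy for the 1,5-electrocyclisation of a vinyldiazo compound to a 3H-pyrazole would be about -9 kcal/mol in place of -2.4 kcal/mol.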